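`CC(=O)[C:1]#[N+:5][O-:9].FC(F)(F)C(F)(F)[CH:7]=[CH2:4]`

Student: How high is the barrier for this ring closure, and how does the number depend on the level at which it is evaluated?

Tutor: Start with the bonds. C1-C4 forms and O9-C7 forms; these are the two new bonds. Look at the partners. In `CC(=O)[C:1]#[N+:5][O-:9]` the carbon C1 carries an acetyl group and is drawn with a triple bond to N5, which bears a formal positive charge, while O9 bears the formal negative charge. In `FC(F)(F)C(F)(F)[CH:7]=[CH2:4]` the methylene end is C4, and C7 carries the pentafluoroethyl group. In the product `CC(=O)[C:1]1=[N:5][O:9][C@@H:7](C(F)(F)C(F)(F)F)[CH2:4]1` the atoms C1, N5, O9, C7 and C4 lie in one ring. Along the way C1-N5 drops to a double bond and C4-C7 drops to a single bond. At the saddle point the reacting atoms form a ring of five atoms.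

Nothing in the drawings says what the climb costs. How high does the saddle point lie above the two free molecules? And what does each of the other levels make of that same climb?

A convention is needed before any number: energies are given in electronic energy at B3LYP-D3(BJ)/def2-SVP in the gas phase, unless something else is named, and a barrier is counted from the separated molecules. All stationary points were optimised at B3LYP-D3(BJ)/def2-SVP, and every other level is a single point on those structures.

For the climb, the calculation finds a barrier of 4.2 kcal/mol in electronic energy above the separated molecules at B3LYP-D3(BJ)/def2-SVP in the gas phase. On the product side stands a -47.5 kcal/mol reaction energy in electronic energy between the separate, relaxed molecules of the two sides at B3LYP-D3(BJ)/def2-SVP in the gas phase.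

Now take the next level by name. Its single points yield a barrier of 7.1 kcal/mol in electronic energy above the separated molecules at PBE0-D3(BJ)/def2-TZVP//B3LYP-D3(BJ)/def2-SVP in the gas phase. Against the geometry's own level, in electronic energy in the gas phase, the change from B3LYP-D3(BJ)/def2-SVP to PBE0-D3(BJ)/def2-TZVP//B3LYP-D3(BJ)/def2-SVP raises the barrier, counted from the separated molecules, by 2.8 kcal/mol. For the whole step the same level has a -50.5 kcal/mol reaction energy in electronic energy between the separate, relaxed molecules of the two sides at PBE0-D3(BJ)/def2-TZVP//B3LYP-D3(BJ)/def2-SVP in the gas phase.

The third level comes next. Here the computed climb is a barrier of 8.0 kcal/mol in electronic energy above the separated molecules at ωB97X-D/def2-SVP//B3LYP-D3(BJ)/def2-SVP in the gas phase. The product side comes out as a -53.9 kcal/mol reaction energy in electronic energy between the separate, relaxed molecules of the two sides at ωB97X-D/def2-SVP//B3LYP-D3(BJ)/def2-SVP in the gas phase. As for the difference, in electronic energy in the gas phase, the change from B3LYP-D3(BJ)/def2-SVP to ωB97X-D/def2-SVP//B3LYP-D3(BJ)/def2-SVP raises the barrier, counted from the separated molecules, by 3.7 kcal/mol.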